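`C[N:2]=[C:6]=O.[H]/N=[CH:8]/C`

How high is the barrier when methyl isocyanate meets ethanimine, and which bonds change on the way?

Begin with the groups at the reacting atoms as drawn: N2 bears a methyl group, C6 bears a doubly bonded oxygen, and C8 bears a methyl group, H8 and a doubly bonded nitrogen with its own hydrogen: `C[N:2]=[C:6]=O.[H]/N=[CH:8]/C>>[H]/N=[C:8](/C)[C:6](=O)[NH:2]C`. In this step, as in every member of its class, a carbon-carbon bond forms, a hydrogen-nitrogen bond forms, a carbon-hydrogen bond breaks and a carbon-nitrogen double bond becomes a single bond; the members are steps that start from two molecules, all from a public data set and recomputed here. Membership goes by the changing bonds and by which of them share an atom, not by what else the molecules bear; the largest member has 10 non-hydrogen atoms.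

Methyl isocyanate is a chain of N2, C6 and an oxygen joined by two double bonds, with C6 as its central carbon. Ethanimine is the partner that gives up H8 from its imine carbon, C8. Neither molecule carries a formal charge as drawn. C6-C8 forms between the central carbon of the isocyanate and the imine carbon. C8-H8 breaks, and N2-H8 forms on the isocyanate nitrogen. N2-C6 drops to a single bond. At the saddle point, N2, C6, C8 and H8 make up a ring of four atoms. In the product, C6 is an amide carbon joined to N2 and C8, N2 bears the former H8, and C8 is still an imine carbon, now with C6 in the place of H8.

Measured from the separated molecules, the two barriers share one level, B3LYP-D3(BJ)/def2-SVP in the gas phase, which also gave geometries and harmonic frequencies; in this class two molecules meet at the saddle point. To the electronic barrier is added the change in zero-point energy, the energy that a molecule's vibrations keep even at absolute zero. This step's barrier: 61.5 kcal/mol in electronic energy, 59.4 kcal/mol with zero-point energy; the correction is -2.1 kcal/mol. Four in five of 75 counted steps of the class show a correction from -2.5 kcal/mol to -0.5 kcal/mol, median -1.8 kcal/mol; this step's correction lies inside that range. An estimate for a further step of the class: its electronic barrier with 1.8 kcal/mol taken off, give or take 1.3 kcal/mol; at least four counted steps in five bear that out. For this step the median correction gives 59.7 kcal/mol, the computed barrier 59.4 kcal/mol: a gap of 0.3 kcal/mol, inside the margin.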